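I start from the drawing: `F/[CH:6]=[CH:2]/[CH:9]=[CH2:7].Brc1ccc(C[CH:4]=[O:8])cc1>>F[C@H:6]1[CH:2]=[CH:9][CH2:7][C@@H:4](Cc2ccc(Br)cc2)[O:8]1`. Fluorine sits on C6, at one end of the diene. C7, at the other end, is a bare methylene. C4 is the aldehyde carbon, double-bonded to O8, and it carries a benzyl arm. Bromine stands para to that arm on the ring. Two bonds must form: C7-C4 and C6-O8. C4-O8 drops to a single bond. C7-C9 and C2-C6 drop to single bonds as well. C9-C2 gains double-bond character. The transition state is endo, and its reacting atoms form a ring of six.

The step drawn here, read from left to right, is a hetero-Diels-Alder reaction of a diene with a heterodienophile.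

How high should the climb be? From the structures one would expect a weak partner in the aldehyde, with only a benzyl arm on the carbonyl. The forecaster reasoned that the bromine would be too remote to matter. The forecaster assumed that the fluorine would slow the closure of C6-O8. It judged the carbonyl less electrophilic than that of formaldehyde, and it expected a barrier above that of the parent diene with formaldehyde.

And the reaction energy? The forecaster reasoned that two pi bonds would be traded for two sigma bonds. That trade should run downhill, yet it should give less than an all-carbon ring closure, since the carbonyl pi bond would be strong. The fluorine would sit next to the ring oxygen, and that arrangement should give some of it back. The forecaster thought the relaxed new ring would help too.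

Now I commit to numbers. Unless something else is named, barriers are counted from the separated molecules and given in electronic energy, in the gas phase, at ωB97M-V/def2-TZVP//B3LYP-D3(BJ)/def2-SVP. The saddle point carries a 19.8 kcal/mol barrier above the separated molecules, in electronic energy at ωB97M-V/def2-TZVP//B3LYP-D3(BJ)/def2-SVP in the gas phase. The blind forecast of 29.0 kcal/mol for the barrier in electronic energy above the separated molecules at ωB97M-V/def2-TZVP//B3LYP-D3(BJ)/def2-SVP in the gas phase came out 9.2 kcal/mol too high.

Next I walk through the kinds of energy. With zero-point energy included, I write down a 22.3 kcal/mol barrier above the separated molecules, in electronic energy with zero-point energy at ωB97M-V/def2-TZVP//B3LYP-D3(BJ)/def2-SVP in the gas phase. The enthalpy of activation is the heat content of the saddle point minus that of the starting molecules, with zero-point and thermal energy added to the electronic energy. For enthalpy I take a 21.2 kcal/mol barrier above the separated molecules, in enthalpy at ωB97M-V/def2-TZVP//B3LYP-D3(BJ)/def2-SVP in the gas phase. Harmonic free energy gives a 36.2 kcal/mol barrier above the separated molecules, in free energy (harmonic, 1 atm) at ωB97M-V/def2-TZVP//B3LYP-D3(BJ)/def2-SVP in the gas phase. Treating the low modes after Grimme gives a 36.9 kcal/mol barrier above the separated molecules, in free energy (low modes after Grimme, 1 atm) at ωB97M-V/def2-TZVP//B3LYP-D3(BJ)/def2-SVP in the gas phase. Moving to the molar standard state, I take a 34.3 kcal/mol barrier above the separated molecules, in free energy (harmonic, 1 M) at ωB97M-V/def2-TZVP//B3LYP-D3(BJ)/def2-SVP in the gas phase. With the Grimme low modes in that state, I have a 35.0 kcal/mol barrier above the separated molecules, in free energy (low modes after Grimme, 1 M) at ωB97M-V/def2-TZVP//B3LYP-D3(BJ)/def2-SVP in the gas phase.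

So far my zero was the pair of separated molecules. Next I count a 24.4 kcal/mol barrier above the complex of the two partners, in electronic energy at ωB97M-V/def2-TZVP//B3LYP-D3(BJ)/def2-SVP in the gas phase. The same zero, with the Grimme low modes, carries a 28.3 kcal/mol barrier above the complex of the two partners, in free energy (low modes after Grimme, 1 atm) at ωB97M-V/def2-TZVP//B3LYP-D3(BJ)/def2-SVP in the gas phase.

Now, where the step leads. The separate sides show a reaction energy that comes to -35.9 kcal/mol between the separate, relaxed molecules of the two sides, in electronic energy at ωB97M-V/def2-TZVP//B3LYP-D3(BJ)/def2-SVP in the gas phase. The blind forecast of -18.0 kcal/mol for the reaction energy in electronic energy between the separate, relaxed molecules of the two sides at ωB97M-V/def2-TZVP//B3LYP-D3(BJ)/def2-SVP in the gas phase came out 17.9 kcal/mol too high. The path itself shows a reaction energy that comes to -28.8 kcal/mol between the minima at the two ends of the path, in electronic energy at ωB97M-V/def2-TZVP//B3LYP-D3(BJ)/def2-SVP in the gas phase. I also note a reaction energy that comes to -26.2 kcal/mol between the minima at the two ends of the path, in electronic energy at B3LYP-D3(BJ)/def2-SVP in the gas phase.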